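`C[C:9](C)=[N+:1](Cc1ccccc1)[BH3-:3]>>C[CH:9](C)[N:1](Cc1ccccc1)[BH2:3]`

`C[C:9](C)=[N+:1](c1ccc(Cl)cc1)[BH3-:3]>>C[CH:9](C)[N:1](c1ccc(Cl)cc1)[BH2:3]`

The pair shown is made of two reactions of a single class: from left to right as drawn, a hydride shift from boron to carbon in the Lewis adduct of a borane and an imine each time.

The single change between the two reactions is the group on N1: a benzyl group in the benzyl member, a 4-chlorophenyl group in the 4-chlorophenyl member. The benzyl group is bonded to N1 through its methylene carbon; the 4-chlorophenyl group is bonded to N1 through a ring carbon, with chlorine at the ring position opposite that carbon. On the left-hand side of each member stands one molecule, the Lewis adduct, in which B3 bears H3 and two further hydrogens, C9 bears two methyl groups, and N1, bonded to B3, carries a double bond to C9; N1 has a formal positive charge and B3 a formal negative one. On the right-hand side stands one neutral molecule. It has one bond that the left-hand side lacks, H3-C9, which forms; B3-H3 breaks, and C9-N1 drops to a single bond. The formal charges on N1 and B3 are gone. On both sides of both members the changed group sits on N1, an atom whose bond to C9 changes. It is next to C9 and to B3, the two atoms that hold H3 on the two sides.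

Two reaction energies within 1.0 kcal/mol of each other are too close to call; otherwise the more negative one is named as the lower; the reaction energies compared come from the single level B3LYP-D3(BJ)/def2-SVP, for the gas phase; for both members the reaction energy is taken between the reactant and the product, each at its lowest located minimum, right-hand side less left-hand side; the four numbers rest on the structures optimised at B3LYP-D3(BJ)/def2-SVP, on which the harmonic frequencies are computed at the same level; free energy is meant at 298.15 K, with each molecule as an ideal gas at 1 atm.

For the reaction energy in electronic energy the calculation returns -23.1 kcal/mol for the benzyl member and -24.3 kcal/mol for the 4-chlorophenyl member, so that the 4-chlorophenyl member lies 1.2 kcal/mol lower.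

The reaction energies in free energy are -20.3 kcal/mol (the benzyl member) and -20.6 kcal/mol (the 4-chlorophenyl member): too close to call, the difference being 0.3 kcal/mol.

The 4-chlorophenyl member's reaction energy less the benzyl member's equals the energy of an exchange on paper, in which the 4-chlorophenyl member's reaction runs forwards and the benzyl member's backwards.

Between electronic energy and free energy the shifts in reaction energy are +2.8 kcal/mol for the benzyl member, +3.7 kcal/mol for the 4-chlorophenyl member; with its sign, the difference is -1.2 kcal/mol before and -0.3 kcal/mol after the change, 0.9 kcal/mol apart.

For this class the count runs over 115 pairs, which draw on 80 reactions: this change of the kind of energy shifts a reaction energy by 2.0 kcal/mol and the difference within a pair by 0.6 kcal/mol, median sizes; in eight pairs out of ten the difference changes by at most 1.2 kcal/mol; a lower member is named in electronic energy in 79 pairs; in free energy that member stays lower in 63, gives way in none, and the call is too close in 16; this pair is part of that count.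

If the pair is a new one of this class, take the difference in free energy to be its value in electronic energy: within 1.2 kcal/mol of that value eight times out of ten; the lower member stays the lower in 63 of 79 pairs that can be ranked; one reaction energy alone shifts by 2.0 kcal/mol in the median, at least double the 0.6 kcal/mol of a difference; whether the harmonic treatment is right in itself, these counts do not say.

For this pair the rule is off by 0.9 kcal/mol, a miss within the 1.2 kcal/mol that covers eight pairs in ten; the 4-chlorophenyl member lies lower in electronic energy, while in free energy no lower member can be named.

How often such an estimate holds was counted on some computed cases of the class; for further cases it may hold less often.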